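Which groups sit at the reacting atoms, before any number is asked for? In `COC(OC)/[C:3](=[CH:8]/[CH:5]=[N:4]/C)[CH3:6]>>COC(OC)[C:3](/[CH:8]=[CH:5]\[NH:4]C)=[CH2:6]`, C3 carries a dimethoxymethyl group and the methyl carbon C6, C6 holds H6, and N4 bears a methyl group. What has to change? The H6-N4 bond forms and the H6-C6 bond breaks. C6-C3 rises to a double bond and C8-C5 rises to a double bond, while C3-C8 drops to a single bond and C5-N4 drops to a single bond.

The step drawn here, read from left to right, is a [1,5] sigmatropic shift of hydrogen from a methyl group, cis to the imine carbon and facing the lone pair of nitrogen, to the nitrogen of a 1-azadiene, giving a dienamine.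

The forecaster reasoned that trading a carbon-nitrogen double bond and a carbon-hydrogen bond for a carbon-carbon double bond and a nitrogen-hydrogen bond would cost energy. The terminal alkene should cost a little more, and the conjugation of the nitrogen lone pair with the diene should give some of it back. The forecaster judged the dimethoxymethyl group a spectator. It expected the product to lie above the reactant. The forecaster argued that a hydrogen shift across an all-carbon pentadiene would have a high barrier. Nitrogen at the accepting end should lower it, since the lone pair and the polarised imine would make the transfer partly proton-like.

What must be fixed before an energy can mean anything? The setting, unless another is named: electronic energy, ωB97M-V/def2-TZVP//B3LYP-D3(BJ)/def2-SVP, the gas phase, with a barrier measured from the reactant at its lowest located minimum. The calculation gives a 31.2 kcal/mol barrier in electronic energy above the reactant at its lowest located minimum at ωB97M-V/def2-TZVP//B3LYP-D3(BJ)/def2-SVP in the gas phase. On the height of the climb, the blind forecast of 31.0 kcal/mol for the barrier in electronic energy above the reactant at its lowest located minimum at ωB97M-V/def2-TZVP//B3LYP-D3(BJ)/def2-SVP in the gas phase lies 0.2 kcal/mol under the calculated value and counts as a hit.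

Is a bare electronic energy the quantity one wants? Adding the vibrational ground state, the step has a 28.6 kcal/mol barrier in electronic energy with zero-point energy above the reactant at its lowest located minimum at ωB97M-V/def2-TZVP//B3LYP-D3(BJ)/def2-SVP in the gas phase. The enthalpy brings a 27.9 kcal/mol barrier in enthalpy above the reactant at its lowest located minimum at ωB97M-V/def2-TZVP//B3LYP-D3(BJ)/def2-SVP in the gas phase. The free energy of activation is the free energy of the saddle point minus that of the reactant, with thermal motion counted at both ends. Harmonic modes give a 29.3 kcal/mol barrier in free energy (harmonic, 1 atm) above the reactant at its lowest located minimum at ωB97M-V/def2-TZVP//B3LYP-D3(BJ)/def2-SVP in the gas phase. What of the low modes? Their other treatment gives a 29.3 kcal/mol barrier in free energy (low modes after Grimme, 1 atm) above the reactant at its lowest located minimum at ωB97M-V/def2-TZVP//B3LYP-D3(BJ)/def2-SVP in the gas phase. And the standard state? Harmonic modes there give a 29.3 kcal/mol barrier in free energy (harmonic, 1 M) above the reactant at its lowest located minimum at ωB97M-V/def2-TZVP//B3LYP-D3(BJ)/def2-SVP in the gas phase. The remaining combination gives a 29.3 kcal/mol barrier in free energy (low modes after Grimme, 1 M) above the reactant at its lowest located minimum at ωB97M-V/def2-TZVP//B3LYP-D3(BJ)/def2-SVP in the gas phase.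

What happens if the method changes while the structures stay? Keeping the structures of the saddle point and of the minima on both sides as B3LYP-D3(BJ)/def2-SVP gave them, the barrier in electronic energy above the reactant at its lowest located minimum in the gas phase is 26.4 kcal/mol at B3LYP-D3(BJ)/def2-SVP, 31.9 kcal/mol at B3LYP/6-31G(d), 30.4 kcal/mol at M06-2X/def2-TZVP, 27.2 kcal/mol at PBE0-D3(BJ)/def2-TZVP and 31.2 kcal/mol at ωB97M-V/def2-TZVP. How far does each stand from the level that made the geometry? With B3LYP-D3(BJ)/def2-SVP as the reference, B3LYP/6-31G(d)//B3LYP-D3(BJ)/def2-SVP gives a barrier, counted from the reactant at its lowest located minimum, that is 5.5 kcal/mol higher, in electronic energy in the gas phase. Next, with B3LYP-D3(BJ)/def2-SVP as the reference, M06-2X/def2-TZVP//B3LYP-D3(BJ)/def2-SVP gives a barrier, counted from the reactant at its lowest located minimum, that is 4.0 kcal/mol higher, in electronic energy in the gas phase. Then, with B3LYP-D3(BJ)/def2-SVP as the reference, PBE0-D3(BJ)/def2-TZVP//B3LYP-D3(BJ)/def2-SVP moves the barrier, counted from the reactant at its lowest located minimum, by no more than 0.8 kcal/mol, in electronic energy in the gas phase: the two values count as about the same.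

Where does the step lead? The path has a reaction energy that comes to 5.1 kcal/mol in electronic energy between the minima at the two ends of the path at ωB97M-V/def2-TZVP//B3LYP-D3(BJ)/def2-SVP in the gas phase. The geometry's own method has a reaction energy that comes to 4.3 kcal/mol in electronic energy between the minima at the two ends of the path at B3LYP-D3(BJ)/def2-SVP in the gas phase. The step carries a reaction energy that comes to 4.6 kcal/mol in electronic energy between the reactant and the product, each at its lowest located minimum at ωB97M-V/def2-TZVP//B3LYP-D3(BJ)/def2-SVP in the gas phase. The blind forecast of 4.0 kcal/mol for the reaction energy in electronic energy between the reactant and the product, each at its lowest located minimum at ωB97M-V/def2-TZVP//B3LYP-D3(BJ)/def2-SVP in the gas phase lies 0.6 kcal/mol under the calculated value and counts as a hit.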